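`C[C:9]1(C)[C:8](=O)[CH2:7][C@@H:4]1N`

Here is a ketone whose ring comes apart into two molecules: what does the step do to its atoms, and what should I make of its barrier?

The bonds change in the four-membered carbon ring of C9, C8, C7 and C4 in this reaction: `C[C:9]1(C)[C:8](=O)[CH2:7][C@@H:4]1N>>C[C:9](C)=[CH:4]N.O=[C:8]=[CH2:7]`. In this step, as in every member of its class, two carbon-carbon bonds break and two carbon-carbon single bonds become double bonds; the members are steps that start from one molecule, all from two public data sets and recomputed here. The sorting looks at the changing bonds and at which of them share an atom, at nothing beyond in the molecule; the members hold up to 10 non-hydrogen atoms.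

Let us take the reactant atom by atom. C9 carries two methyl groups and is bonded to the carbonyl carbon C8 and to C4. C8 bears a doubly bonded oxygen and links C9 to C7. C7 is a methylene carbon with two hydrogens, and it joins C8 to C4. C4 carries one hydrogen and an amino group, and it is the one stereocentre of the molecule. C8 and C4 share no bond: each of them is bonded to both C7 and C9.

Two ring bonds are lost in this step: C9-C8 breaks, and C4-C7 breaks. The other two ring bonds, C9-C4 and C7-C8, each rise to a double bond. The eight non-hydrogen atoms of the reactant divide into five in one product and three in the other. One product is an enamine, `C[C:9](C)=[CH:4]N`, whose new double bond C9-C4 has two methyl groups at C9, and an amino group and one hydrogen at C4. The other is ketene, `[CH2:7]=[C:8]=O`, with C8 doubly bonded to both C7 and the oxygen, and two hydrogens on C7.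

Both barriers count from the minimum at the reactant end of the path, at B3LYP-D3(BJ)/def2-SVP in the gas phase, with geometries and harmonic frequencies of that level; in this class one molecule passes through the saddle point. The energy that vibrations keep at absolute zero, the zero-point energy, differs between starting point and saddle point: that difference is added to the electronic barrier. This step's barrier goes from 31.5 kcal/mol in electronic energy to 29.8 kcal/mol with zero-point energy: by -1.7 kcal/mol. Four in five of 63 counted steps of the class show a correction from -4.4 kcal/mol to -2.0 kcal/mol, median -3.1 kcal/mol; this step's correction lies over that range. With 3.1 kcal/mol taken off, the electronic barrier met the barrier with zero-point energy within 1.3 kcal/mol in at least four of five counted steps; the same serves for a further step of the class. 31.5 kcal/mol less 3.1 kcal/mol leaves 28.4 kcal/mol; computed: 29.8 kcal/mol; the gap, 1.4 kcal/mol, lies outside the margin.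

How often such an estimate holds was counted on some computed cases of the class; for further cases it may hold less often.

This step's electronic barrier is better taken from ωB97M-V/def2-TZVP, which on the same geometries gives 38.7 kcal/mol.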